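The forecaster had before it the drawn structures, the list of bonds that change, and the name of the method. It had no geometry, no energy and no bond order. The reactant is `C/[CH:3]=[CH:7]/O[N:9](C)[C:4](N)=O` and the product is `C[CH:3]([C:4](N)=O)[CH:7]1O[N:9]1C`. Read off the drawings, the carbamoyl carbon C4 leaves N9 and becomes attached to the alkene carbon C3, while N9 becomes attached to C7, the alkene carbon that carries the oxygen. In bond terms, C4-C3 forms, N9-C7 forms and N9-C4 breaks. The product holds a ring of three atoms, made of C7, the oxygen and N9, with the methyl group still on nitrogen.

From these drawings the forecaster reasoned that C3 would attack C4 as the nucleophilic end of an alkene polarised by the oxygen. It reasoned that the lone pair on nitrogen would then turn toward C7 and close the small ring. The forecaster judged the bond to be broken to be an amide-type bond that should resist cleavage. The forecaster thought that the small ring would be costly to make, and it thought that the new carbon-carbon bond would give the only real compensation. A high barrier was therefore expected. The forecaster assumed a product lying above the reactant, and it inferred that the transition state would be late. The forming carbon-carbon bond was expected to be still long at that point. The forecaster argued that the ring closure should be further on, so that the nitrogen-carbon contact would be the shorter of the two.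

The geometry of the saddle point comes first. In the optimised structure the reacting atoms C3, C4, N9 and C7 form a ring of four atoms, and the structure carries a single imaginary frequency of 645i cm-1. The carbon-carbon contact is found with C4-C3 at 2.16 Å at the transition state, against C4-C3 at 1.54 Å at the product end of the path. The blind forecast of 2.05 Å for C4-C3 at the transition state came out 0.11 Å too short, which counts as a hit. The ring-closing contact appears with N9-C7 at 1.61 Å, and the same pair of atoms has N9-C7 at 1.42 Å at the product end of the path. For this second distance, the blind forecast of 1.95 Å for N9-C7 at the transition state came out 0.34 Å too long. The bond that is given up has N9-C4 at 1.41 Å at the reactant end of the path and N9-C4 at 1.59 Å at the transition state. Within the imaginary mode, C4-C3 makes up 52% of the stretching of the three forming and breaking bonds in the imaginary mode, and N9-C7 makes up 40% of the stretching of the three forming and breaking bonds in the imaginary mode.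

The next question is how far each bond has come in electronic terms. For what follows, the charges are IAO charges and the bond orders are of Wiberg's kind, in the IAO basis, at B3LYP-D3(BJ)/def2-SVP. On the forming side, C4-C3 has covered 38% of the way to its product bond order at the transition state, and N9-C7 has covered 63% of the way to its product bond order. On the breaking side, N9-C4 has covered 32% of the way to its product bond order. The former double bond of the alkene retains a bond order of 1.24 for C7-C3. Over the set, the three forming and breaking bonds have made 44% of their change in bond order on average, and the path runs in one stage. Concerning the place of the saddle point on the path, the blind forecast that the transition state would be late does not hold: the saddle point is central.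

The charges on the two alkene carbons can be followed from the reactant to the saddle point. C3 carries a charge of -0.18 e on C3 at the reactant end of the path and then a charge of -0.33 e on C3 at the transition state. C7 carries a charge of 0.04 e on C7 at the reactant end of the path and then a charge of 0.20 e on C7 at the transition state.

What remains is the energy. For the convention, the level is ωB97M-V/def2-TZVP//B3LYP-D3(BJ)/def2-SVP in the gas phase and the energies are given in electronic energy, unless something else is named; a barrier is counted from the minimum at the reactant end of the path. The two minima are linked by a reaction energy in electronic energy between the minima at the two ends of the path at ωB97M-V/def2-TZVP//B3LYP-D3(BJ)/def2-SVP in the gas phase that comes to 4.5 kcal/mol. The climb to the four-atom ring comes out as a barrier of 74.0 kcal/mol in electronic energy above the minimum at the reactant end of the path at ωB97M-V/def2-TZVP//B3LYP-D3(BJ)/def2-SVP in the gas phase. Set against that number, the blind forecast of 38.0 kcal/mol for the barrier in electronic energy above the minimum at the reactant end of the path at ωB97M-V/def2-TZVP//B3LYP-D3(BJ)/def2-SVP in the gas phase came out 36.0 kcal/mol too low.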